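`Fc1c(F)c(F)c([C@@H:4]([CH3:7])[O:3][CH:1]=[O:8])c(F)c1F`

C4 comes first. It carries the pentafluorophenyl ring, the methyl carbon C7 and the formate oxygen O3. O3 is also bonded to C1, which carries the carbonyl oxygen O8. I write the step out: `Fc1c(F)c(F)c([C@@H:4]([CH3:7])[O:3][CH:1]=[O:8])c(F)c1F>>Fc1c(F)c(F)c([CH:4]=[CH2:7])c(F)c1F.[O:3]=[CH:1][OH:8]`.

The step drawn here, read from left to right, is an ester pyrolysis (syn elimination of an acid from a carboxylic or carbonic ester).

I count the changes. H7 leaves C7 and lands on O8, so H7-O8 forms and H7-C7 breaks. C4-O3 breaks too. C7-C4 rises to a double bond, O3-C1 rises to a double bond, and C1-O8 drops to a single bond. At the transition state the reacting atoms form a ring of six atoms.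

Now the expectations from the structures. The forecaster reasoned that all these changes would run in one concerted cyclic shift. It expected positive character to develop at C4 along with the lengthening of C4-O3. It reasoned that the perfluorinated ring would destabilize that charge and raise the barrier. The forecaster argued that a carbon-oxygen and a carbon-hydrogen bond would be traded for a carbon-carbon pi bond and an oxygen-hydrogen bond. It thought that conjugation of the vinyl group with the ring would make the step a little less uphill. It concluded that the electronic reaction energy should be positive.

I need a frame for the numbers. Barriers are counted from the reactant at its lowest located minimum; unless something else is named they are given in electronic energy, in the gas phase, at ωB97M-V/def2-TZVP//B3LYP-D3(BJ)/def2-SVP. I take the bare climb, and the calculation arrives at a barrier in electronic energy above the reactant at its lowest located minimum at ωB97M-V/def2-TZVP//B3LYP-D3(BJ)/def2-SVP in the gas phase that comes to 51.3 kcal/mol. The blind forecast of 42.0 kcal/mol for the barrier in electronic energy above the reactant at its lowest located minimum at ωB97M-V/def2-TZVP//B3LYP-D3(BJ)/def2-SVP in the gas phase was 9.3 kcal/mol too low.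

I move through the kinds of energy. With zero-point energy I write down a barrier in electronic energy with zero-point energy above the reactant at its lowest located minimum at ωB97M-V/def2-TZVP//B3LYP-D3(BJ)/def2-SVP in the gas phase that comes to 47.0 kcal/mol. Enthalpy comes next, with a barrier in enthalpy above the reactant at its lowest located minimum at ωB97M-V/def2-TZVP//B3LYP-D3(BJ)/def2-SVP in the gas phase that comes to 47.0 kcal/mol. Free energy is the next stop, and the harmonic treatment yields a barrier in free energy (harmonic, 1 atm) above the reactant at its lowest located minimum at ωB97M-V/def2-TZVP//B3LYP-D3(BJ)/def2-SVP in the gas phase that comes to 46.6 kcal/mol.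

Now the low vibrations. Grimme's treatment gives each vibration an entropy between that of a harmonic oscillator and that of a free rotor, closer to the rotor the softer the vibration, and it leaves zero-point energy and enthalpy harmonic. That route gives a barrier in free energy (low modes after Grimme, 1 atm) above the reactant at its lowest located minimum at ωB97M-V/def2-TZVP//B3LYP-D3(BJ)/def2-SVP in the gas phase that comes to 46.9 kcal/mol.

Then the standard state. The harmonic route has a barrier in free energy (harmonic, 1 M) above the reactant at its lowest located minimum at ωB97M-V/def2-TZVP//B3LYP-D3(BJ)/def2-SVP in the gas phase that comes to 46.6 kcal/mol. The route after Grimme has a barrier in free energy (low modes after Grimme, 1 M) above the reactant at its lowest located minimum at ωB97M-V/def2-TZVP//B3LYP-D3(BJ)/def2-SVP in the gas phase that comes to 46.9 kcal/mol.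

Now the zero of the count. So far I have counted from the reactant at its lowest located minimum. The minimum at the reactant end of the path is a starting point of its own. From that minimum the calculation has a barrier in electronic energy above the minimum at the reactant end of the path at ωB97M-V/def2-TZVP//B3LYP-D3(BJ)/def2-SVP in the gas phase that comes to 48.2 kcal/mol.

Where does the step lead? The path shows a 9.3 kcal/mol reaction energy in electronic energy between the minima at the two ends of the path at ωB97M-V/def2-TZVP//B3LYP-D3(BJ)/def2-SVP in the gas phase. The geometry level has an 8.5 kcal/mol reaction energy in electronic energy between the minima at the two ends of the path at B3LYP-D3(BJ)/def2-SVP in the gas phase. The separate molecules show a 17.8 kcal/mol reaction energy in electronic energy between the separate, relaxed molecules of the two sides at ωB97M-V/def2-TZVP//B3LYP-D3(BJ)/def2-SVP in the gas phase. The blind forecast of 6.0 kcal/mol for the reaction energy in electronic energy between the separate, relaxed molecules of the two sides at ωB97M-V/def2-TZVP//B3LYP-D3(BJ)/def2-SVP in the gas phase was 11.8 kcal/mol too low.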